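`Br[C:5]#[N+:6][O-:3].Cc1cccc(/[CH:9]=[N:4]/C)c1`

Bromine sits directly on C5 of the first reactant, `Br[C:5]#[N+:6][O-:3]`, where C5 and N6 are joined by a triple bond, N6 carries a formal positive charge and O3 a formal negative charge. In the second reactant, `Cc1cccc(/[CH:9]=[N:4]/C)c1`, C9 and N4 are joined by a double bond; C9 bears one hydrogen and a benzene ring with a methyl group in the meta position, and N4 bears a methyl group. The product side shows `Cc1cccc([C@@H:9]2[O:3][N:6]=[C:5](Br)[N:4]2C)c1`.

The step drawn here, read from left to right, is a 1,3-dipolar cycloaddition of a nitrile oxide to an imine.

The product is one neutral molecule built on a five-membered ring of C9, O3, N6, C5 and N4. Two bonds are new on the product side: C5-N4 forms between the carbon of the first reactant and the imine nitrogen, and O3-C9 forms between its oxygen and the imine carbon. The triple bond C5-N6 is drawn as a double bond in the product, and N4-C9 drops to a single bond. Every pair of atoms bonded on the left remains bonded on the right, with no atom lost. C9 carries four different groups in the product, namely hydrogen, the aryl ring, O3 and N4, and it is drawn with one defined configuration.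

A reaction energy is the difference between the separate, relaxed molecules of the two sides; only the level of the energy changes: the geometries are those of B3LYP-D3(BJ)/def2-SVP; all energies are electronic energies in the gas phase. The reaction energy of this step is -43.2 kcal/mol at B3LYP-D3(BJ)/def2-SVP, -50.5 kcal/mol at ωB97M-V/def2-TZVP, a shift of -7.3 kcal/mol. For this class (74 counted steps), shifts run from -6.1 kcal/mol to -3.9 kcal/mol in eight cases of ten, with a median of -4.7 kcal/mol; among those counted, this step lies under that span. As to a further step of the class, its reaction energy at B3LYP-D3(BJ)/def2-SVP less 4.7 kcal/mol stands for the one at ωB97M-V/def2-TZVP, give or take 1.4 kcal/mol, as far as that span reaches from the median; it is the shift's spread that the margin measures: how near either level comes to the true value is another matter. On this step: -43.2 kcal/mol less 4.7 kcal/mol gives -47.9 kcal/mol; the value computed at ωB97M-V/def2-TZVP is -50.5 kcal/mol; 2.6 kcal/mol apart, outside the margin.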